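`C[c:9]1[n:10][n:2][cH:4][n:6][n:8]1.C[C:5](C)=[CH2:11]>>C[C@:9]12[N:10]=[N:2][C@H:4]([N:6]=[N:8]1)[C:5](C)(C)[CH2:11]2`

`C[c:9]1[n:10][n:2][cH:4][n:6][n:8]1.C[C:5](C=O)=[CH2:11]>>C[C@:9]12[N:10]=[N:2][C@H:4]([N:6]=[N:8]1)[C@@:5](C)(C=O)[CH2:11]2`

The two reactions shown share their class: either one, taken from left to right as drawn, is a Diels-Alder reaction of an azine with an alkene or allene.

One group on C5 is changed between the two reactions: the methyl member carries a methyl group there, and the formyl member a formyl group. The left-hand side of each reaction holds two molecules. One is the azine common to both members, a six-membered ring of the carbons C4 and C9 and the nitrogens N2, N6, N8 and N10, with a hydrogen on C4 and a methyl group on C9. The other is an alkene with the double bond C5-C11: C11 is a methylene end, and C5 bears a methyl group as well as the group that varies. The right-hand side of each reaction holds one bicyclic molecule. Two bonds form, C9-C11 and C4-C5. C5-C11 drops to a single bond. C9-N8, C9-N10, C4-N6 and C4-N2 each drop to a single bond, and N8-N6 and N10-N2 each rise to a double bond. C4 and C9 are now bridgeheads, joined by three bridges: N10 and N2, N8 and N6, C11 and C5. The varied group sits directly on C5 on both sides, an atom whose bonds change.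

A reaction energy is, for both members, the difference between the separate, relaxed molecules of the two sides, left-hand side subtracted from right-hand side; two reaction energies within 1.0 kcal/mol of each other are too close to call; otherwise the more negative one is named as the lower; in the solvent model no structure is relaxed again: reactants and products stand as optimised in the gas phase; the reaction energies compared are electronic ones, from the single level B3LYP-D3(BJ)/def2-SVP.

The methyl member has a reaction energy of -21.1 kcal/mol in the gas phase, the formyl member one of -16.5 kcal/mol; the two differ by 4.6 kcal/mol, with the methyl member the lower.

In a conductor-like polarizable continuum model of acetonitrile the reaction energy of the methyl member is -20.5 kcal/mol and that of the formyl member -15.3 kcal/mol; the two differ by 5.2 kcal/mol, with the methyl member the lower.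

Run the formyl member's reaction forwards and the methyl member's backwards, on paper: the energy of that exchange is the formyl member's reaction energy less the methyl member's.

The methyl member's reaction energy shifts by +0.6 kcal/mol between the gas phase and the conductor-like model of acetonitrile; the formyl member's shifts by +1.2 kcal/mol; the difference between the two changes by 0.6 kcal/mol, from +4.6 kcal/mol to +5.2 kcal/mol.

In this class, where 319 pairs of 277 reactions are counted, a pair's difference changes by a median of 0.7 kcal/mol, against 1.5 kcal/mol for a reaction energy alone, both as sizes; in eight pairs out of ten the change is 1.3 kcal/mol or less; a lower member is named in the gas phase in 233 pairs; in the conductor-like model of acetonitrile that member stays lower in 207, gives way in none, and the call is too close in 26; this pair was itself counted for the class.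

Looking ahead to the next pair of this class, carry the difference in the gas phase over unchanged; eight times out of ten the difference in the conductor-like model of acetonitrile lies within 1.3 kcal/mol of that; in 207 of the 233 ranked pairs the lower member stays the same; single reaction energies are shifted at least twice as much, 1.5 kcal/mol against 0.7 kcal/mol in the median; agreement between the two settings is counted; the accuracy of the continuum model is a separate matter.

For this pair the rule is off by 0.6 kcal/mol, a miss within the 1.3 kcal/mol that covers eight pairs in ten; in the gas phase as in the conductor-like model of acetonitrile, the lower reaction energy belongs to the methyl member.

How often such an estimate holds was counted on some computed cases of the class; for further cases it may hold less often.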